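Question: the reaction drawn as `C=C/[CH:1]=[N+:3](/C)[O-:2].CO/[CH:8]=[CH:7]/C#N>>C=C[C@@H:1]1[N:3](C)[O:2][C@@H:7](C#N)[C@@H:8]1OC` is one of four paths open to the same two molecules; how do the four compare in barrier, and what goes along with the barrier?

The ring in which the bonds change has five atoms: C1, N3 and O2 of `C=C/[CH:1]=[N+:3](/C)[O-:2]`, and C7 and C8 of `CO/[CH:8]=[CH:7]/C#N`. C7 carries the cyano group and C8 the methoxy group, while C1 carries the vinyl group and N3 the methyl group. Two bonds form on every path, and the atoms can pair in two ways. One pairing forms C1-C8 and O2-C7, and it puts the cyano-bearing carbon at oxygen. The other forms C1-C7 and O2-C8, and it puts the cyano-bearing carbon at carbon. In that second product, C8 holds both the ring oxygen and the methoxy oxygen. Each pairing comes as an endo and an exo path, named with the cyano group as reference. On every path C1-N3 drops to a single bond, and the alkene bond between C7 and C8 drops to a single bond as well.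

Three questions are open. How long are the new bonds at each transition state, how far has each come, and how high is each barrier? Bond orders are Wiberg bond orders in the IAO basis, at B3LYP-D3(BJ)/def2-SVP.

On the way to `C=C[C@H:1]1[C@@H:8](OC)[C@H:7](C#N)[O:2][N:3]1C`, the structure shows 2.04 Å for C1-C8 and 1.99 Å for O2-C7 at the transition state of the endo cyano-bearing carbon at oxygen path. As for progress, C1-C8 has made 54% of its change in bond order, and O2-C7 has made 44% of its change in bond order.

The route to `C=C[C@@H:1]1[C@H:7](C#N)[C@@H:8](OC)[O:2][N:3]1C` belongs to the other pairing, and its saddle point has 2.30 Å for C1-C7 and 1.86 Å for O2-C8 at the transition state of the exo cyano-bearing carbon at carbon path. Here, C1-C7 has made 35% of its change in bond order, and O2-C8 has made 52% of its change in bond order.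

Back in the oxygen-bound pairing, the route to `C=C[C@@H:1]1[C@@H:8](OC)[C@H:7](C#N)[O:2][N:3]1C` passes through an optimised structure with 2.00 Å for C1-C8 and 2.09 Å for O2-C7 at the transition state of the exo cyano-bearing carbon at oxygen path. In bond order, C1-C8 has made 53% of its change in bond order, and O2-C7 has made 39% of its change in bond order.

The remaining product, `C=C[C@H:1]1[C@H:7](C#N)[C@@H:8](OC)[O:2][N:3]1C`, is reached through a structure with 2.17 Å for C1-C7 and 1.91 Å for O2-C8 at the transition state of the endo cyano-bearing carbon at carbon path. For these two bonds, C1-C7 has made 40% of its change in bond order, and O2-C8 has made 46% of its change in bond order.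

On the place of these saddle points along the path, the transition state is central in all four paths.

Now the heights. Energies are given in electronic energy at ωB97M-V/def2-TZVP//B3LYP-D3(BJ)/def2-SVP in the gas phase and a barrier is counted from the separated molecules, unless something else is named. Across the four paths, in rising order of the barrier in electronic energy above the separated molecules at ωB97M-V/def2-TZVP//B3LYP-D3(BJ)/def2-SVP in the gas phase: the endo cyano-bearing carbon at carbon path, 9.8 kcal/mol; the exo cyano-bearing carbon at carbon path, 11.9 kcal/mol; the exo cyano-bearing carbon at oxygen path, 19.7 kcal/mol; the endo cyano-bearing carbon at oxygen path, 23.5 kcal/mol. The series has a range of 13.7 kcal/mol between the lowest and the highest value of the barrier in electronic energy above the separated molecules at ωB97M-V/def2-TZVP//B3LYP-D3(BJ)/def2-SVP in the gas phase in the series.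

Two endo and exo pairs can now be set side by side. For the pair that joins C1 to C7, the barrier in electronic energy above the separated molecules at ωB97M-V/def2-TZVP//B3LYP-D3(BJ)/def2-SVP in the gas phase of the endo cyano-bearing carbon at carbon path lies 2.1 kcal/mol below that of the exo cyano-bearing carbon at carbon path. The endo cyano-bearing carbon at carbon path is favoured over the exo cyano-bearing carbon at carbon path, of the paths computed. Between the two endo paths, the barrier in electronic energy above the separated molecules at ωB97M-V/def2-TZVP//B3LYP-D3(BJ)/def2-SVP in the gas phase of the endo cyano-bearing carbon at oxygen path lies 13.7 kcal/mol above that of the endo cyano-bearing carbon at carbon path. Across the change of both pairing and name, the barrier in electronic energy above the separated molecules at ωB97M-V/def2-TZVP//B3LYP-D3(BJ)/def2-SVP in the gas phase of the endo cyano-bearing carbon at carbon path lies 9.9 kcal/mol below that of the exo cyano-bearing carbon at oxygen path.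

Next come the four products. In rising order of the reaction energy in electronic energy between the separate, relaxed molecules of the two sides at ωB97M-V/def2-TZVP//B3LYP-D3(BJ)/def2-SVP in the gas phase: the endo cyano-bearing carbon at carbon path, -30.8 kcal/mol; the exo cyano-bearing carbon at carbon path, -29.1 kcal/mol; the exo cyano-bearing carbon at oxygen path, -21.3 kcal/mol; the endo cyano-bearing carbon at oxygen path, -17.9 kcal/mol.

Does the reaction energy go along with the barrier here?

Among the four paths, the reaction energy between the separate, relaxed molecules of the two sides rises with the barrier in electronic energy above the separated molecules at ωB97M-V/def2-TZVP//B3LYP-D3(BJ)/def2-SVP in the gas phase.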